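`C/[CH:3]=[CH:2]/N.C/[N:8]=[CH:9]/N`

The bonds that have to change are C9-C3, N8-C2, C2-C3 and C9-N8, all labelled in `C/[CH:3]=[CH:2]/N.C/[N:8]=[CH:9]/N>>C[N:8]1[CH:9](N)[CH:3](C)[CH:2]1N`. A carbon-carbon bond forms, a carbon-nitrogen bond forms, a carbon-carbon double bond becomes a single bond and a carbon-nitrogen double bond becomes a single bond: this pattern the step shares with the other members of its class, steps that start from two molecules, all from a public data set, all recomputed alike. The sorting looks at the changing bonds and at which of them share an atom, at nothing beyond in the molecules; the members hold up to 10 non-hydrogen atoms.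

One molecule, `C/[CH:3]=[CH:2]/N`, is an enamine: C3 and C2 share the double bond, C3 carries a methyl group and one hydrogen, and C2 carries an amino group and one hydrogen. The other, `C/[N:8]=[CH:9]/N`, is an amidine: N8 carries a methyl group and is double-bonded to C9, and C9 carries an amino group and one hydrogen. Both molecules are neutral and open-chain as drawn. C9-C3 forms, joining the amidine carbon to the enamine carbon that holds the methyl group. N8-C2 forms, joining the amidine's methyl-bearing nitrogen to the enamine carbon that holds the amino group. C2-C3 drops to a single bond, and C9-N8 drops to a single bond. At the saddle point the reacting atoms form a ring of four atoms. The product is a saturated four-membered ring running N8, C9, C3, C2, with a methyl group on N8, a methyl group on C3, and amino groups on C9 and C2, the two ring carbons flanking N8.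

Barriers from the separated molecules, in electronic energy, in the gas phase, on geometries optimised at B3LYP-D3(BJ)/def2-SVP. +1.5 kcal/mol: by so much this step's barrier moves from B3LYP-D3(BJ)/def2-SVP, 48.8 kcal/mol, to ωB97M-V/def2-TZVP, 50.3 kcal/mol. Over 85 steps of the class, computed alike, that change has a median of +2.7 kcal/mol; its middle eight tenths run from +1.2 kcal/mol to +4.6 kcal/mol: this step lies inside that span. The barrier at ωB97M-V/def2-TZVP of a next step computed alike is estimated by its barrier at B3LYP-D3(BJ)/def2-SVP with the class's median added, give or take 1.9 kcal/mol: eight of ten or more of the counted steps lay inside. Taken as it is, this step's barrier at B3LYP-D3(BJ)/def2-SVP misses the one at ωB97M-V/def2-TZVP by 1.5 kcal/mol; the sum with the median, 51.5 kcal/mol, is 1.2 kcal/mol off, within the allowance. This step belongs to the 85 steps counted.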